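A: The forecaster saw the structures, the bonds that change, the level and the medium. It saw no number of the calculation.

B: Show me the drawing it had.

A: Here is the reaction as drawn: `c1c2c(ccc1)C[C@@H](N(S(=O)(c1ccc(cc1)Br)=O)C2)C(=O)[C:3](=O)[O-:2].C=C[CH2:4][Br:9]>>C([C@@H]1N(S(=O)(=O)c2ccc(Br)cc2)Cc2ccccc2C1)(=O)[C:3]([O:2][CH2:4]C=C)=O.[Br-:9]`.

B: And what kind of step is that?

A: The drawing shows a substitution of halide by a carboxylate.

B: What can anyone read off the structures?

A: In the substrate, C3 carries O2 and is bonded to a ketone carbon, and the ring nitrogen carries a sulfonyl group. In the allyl bromide, C4 is bonded to Br9 and to the vinyl group. O2-C4 forms and C4-Br9 breaks, and bromide appears as the anion.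

B: How did the forecaster reason from there?

A: The forecaster pictured O2 attacking C4 from the rear, with bromide departing. The forecaster reasoned that no charge separation would arise. It reasoned that the two partners would start out bound as an ion and a dipole. Losing part of that binding should supply much of the barrier.

B: And the substituents?

A: The ketone and the sulfonamide framework were expected to weaken the carboxylate as a nucleophile and to raise the barrier a little. The vinyl group was expected to help at the saddle point. Bromide should be a very good leaving group.

B: What shape of transition state did that suggest?

A: The forecaster expected a clear release of energy and a somewhat early transition state. It pictured bromide only partly gone, with the forming bond far from its final length.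

B: So how large is the barrier?

A: The source of the energies and coordinates is OrbMol v2, which is a neural network potential. Barriers count from the complex of both partners, as gas-phase electronic energy, where nothing else is named. The climb comes out as a 15.0 kcal/mol barrier. The blind guess of 13.0 kcal/mol for the barrier lies 2.0 kcal/mol under the calculated value. The path was traced from a single starting conformer.

B: What about the bonding at the saddle point?

A: Wiberg bond orders and charges are those of GFN2-xTB. The computed structure has an O2-C4 bond order of 0.28 in the transition state and a C4-Br9 bond order of 0.47, beside a C3-O2 bond order of 1.46.

B: Now the lengths. What about the forming bond?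

A: The computation gives O2-C4 measuring 1.47 Å at the product end of the path and O2-C4 measuring 2.06 Å at the transition state. The guess of 2.07 Å for O2-C4 is 0.01 Å longer than the calculated value.

B: And the breaking bond?

A: The optimised structures have a C4-Br9 separation of 1.99 Å at the path's start and C4-Br9 measuring 2.51 Å in the transition state. The forecast of 2.33 Å for C4-Br9 is 0.18 Å shorter than the calculated value. The potential aims to copy ωB97M-V/def2-TZVPD.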